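`CC(C)(C)[CH2:11]/[CH:6]=[CH:10]\[CH:2]=[CH:1]/[CH:4]=[CH2:3]>>CC(C)(C)/[CH:11]=[CH:6]/[CH:10]=[CH:2]\[CH:1]=[CH:4]/[CH3:3]`

`FC(F)(F)c1ccc([CH2:11]/[CH:6]=[CH:10]\[CH:2]=[CH:1]/[CH:4]=[CH2:3])cc1>>FC(F)(F)c1ccc(/[CH:11]=[CH:6]/[CH:10]=[CH:2]\[CH:1]=[CH:4]/[CH3:3])cc1`

Each of the two reactions drawn here, read from left to right, is a [1,7]-sigmatropic hydrogen shift.

Same in both: the reacting part is an open chain of seven carbons, C11, C6, C10, C2, C1, C4, C3, in that sequence. In each reactant C3 is a methylene end, and the C4-C3, C2-C1 and C6-C10 bonds are double, separated by the single bonds C1-C4 and C10-C2. C11-C6 is a single bond too, and C11 is a saturated carbon carrying two hydrogens, H11 among them, plus the varied group. The tert-butyl member and the 4-(trifluoromethyl)phenyl member share the same change in bonding. The H11-C11 bond breaks and the H11-C3 bond forms, with H11 passing from one end of the chain to the other. Along the chain, C11-C6, C10-C2 and C1-C4 each rises to a double bond, and C6-C10, C2-C1 and C4-C3 each drops to a single bond.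

The one group that differs sits directly on C11, an atom that loses a bond. In the tert-butyl member it is a tert-butyl group, joined through its quaternary carbon. In the 4-(trifluoromethyl)phenyl member it is a benzene ring joined through a ring carbon, with a trifluoromethyl group para to that carbon. Each product is a triene with a methyl end at C3 and the varied group on C11, at the other end of the chain.

No structure is optimised anew for the other kind of energy: geometries and harmonic frequencies are those of B3LYP-D3(BJ)/def2-SVP; all barriers here come from one level, B3LYP-D3(BJ)/def2-SVP, in the gas phase; two barriers that lie 1.0 kcal/mol or less apart count as too close to call; the two barriers have one kind of zero: the reactant at its lowest located minimum; a free energy here means 298.15 K and an ideal gas at 1 atm for every molecule.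

In electronic energy the barrier is 21.4 kcal/mol for the tert-butyl member and 18.1 kcal/mol for the 4-(trifluoromethyl)phenyl member; the 4-(trifluoromethyl)phenyl member's is the lower by 3.3 kcal/mol.

The tert-butyl member's barrier stands at 20.2 kcal/mol and the 4-(trifluoromethyl)phenyl member's at 18.2 kcal/mol in free energy; between the two lies a gap of 2.0 kcal/mol, the 4-(trifluoromethyl)phenyl member being the lower.

From electronic energy to free energy the tert-butyl member's barrier moves by -1.2 kcal/mol and the 4-(trifluoromethyl)phenyl member's by +0.1 kcal/mol; the 4-(trifluoromethyl)phenyl member's barrier less the tert-butyl member's makes a gap of -3.3 kcal/mol before the change and of -2.0 kcal/mol after, a move of 1.3 kcal/mol.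

Among 164 counted pairs that 66 reactions of the class form, the median size of a barrier's move is 0.7 kcal/mol, that of a gap's move 0.3 kcal/mol; 0.7 kcal/mol or less holds for eight of ten gaps; among the 102 pairs with a called gap in electronic energy the order is the same in free energy for 79, the other way round for none and too close to call for 23; this pair is among those counted.

When a further pair of the class is taken up, the gap in free energy is usually found within 0.7 kcal/mol of the gap in electronic energy; against a gap's 0.3 kcal/mol, a barrier's own median move is 0.7 kcal/mol: twice as much or more; the 0.7 kcal/mol comes from the spread of the gaps' moves and holds nothing of the error of the harmonic treatment.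

Here the gap moves by 1.3 kcal/mol and so lies beyond the 0.7 kcal/mol that eight of ten keep; the pair's order holds: the 4-(trifluoromethyl)phenyl member has the lower barrier in electronic energy and in free energy.

How often such an estimate holds was counted on some computed cases of the class; for further cases it may hold less often.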